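Notes to self on the bromodiene plus acrylate step. The forecaster could see the two drawn molecules, the list of bonds that change, the endo and s-cis shape of the approach, and the method that the answer would be judged against. It could see no energy, no length and no bond order.

What anyone can read from the drawings: partner A is `[CH2:3]=[CH:4][C:8](=[CH2:5])Br`, which bears C3, C4, C5 and C8, and partner B is `[CH2:1]=[CH:6]C(=O)OCC#N`, which bears C1 and C6. The whole step is `Br[C:8]([CH:4]=[CH2:3])=[CH2:5].N#CCOC(=O)[CH:6]=[CH2:1]>>N#CCOC(=O)[C@H:6]1[CH2:5][C:8](Br)=[CH:4][CH2:3][CH2:1]1`. In partner A the bromine stands on C8, an inner carbon of the four-carbon chain, and C3 and C5 are the two methylene ends. In partner B the ester group, with its cyanomethyl arm, stands on C6, and C1 is the free methylene end. The bond C3-C1 forms and the bond C5-C6 forms. Inside the chain, C4-C8 rises to a double bond, while C3-C4 drops to a single bond. C8-C5 drops to a single bond too, and C1-C6 drops to a single bond. The product `N#CCOC(=O)[C@@H]1CCC=C(Br)C1` is a six-membered carbon ring that carries bromine and ester on ring carbons with one methylene between them.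

Now the forecast, in short. The forecaster reasoned that the ester group would pull charge out of the alkene of partner B and make the end without the ester the more reactive one. It thought that the bond to this end should therefore close tighter than the bond to the ester-bearing carbon. The forecaster argued that the second bond would also suffer from having the bromine next to one of its ends and the ester on the other, so it expected that contact to stay clearly the longer of the two. On the barrier, the forecaster judged that this placement of bromine and ester would be the electronically poorer of the two possible arrangements. The climb should then sit somewhat above that of a plain parent case, though the forecaster thought that the pull of the ester would still keep it within easy reach. On the position of the saddle point, the forecaster pictured both new bonds as still long and the four-carbon chain as only partly reshaped, so it expected a transition state close to the starting side.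

On to the optimised structures, starting with the geometry of the six-atom ring of reacting atoms. The saddle point has a single imaginary frequency of 452i cm-1, and the path has a single stage. The closer contact is C3-C1 measuring 2.11 Å at the transition state, against C3-C1 measuring 1.53 Å at the product end of the path. The blind forecast of 2.10 Å for C3-C1 at the transition state came out 0.01 Å too short, which counts as a hit. The other contact comes out as C5-C6 measuring 2.44 Å, to be set beside C5-C6 measuring 1.54 Å at the product end of the path. For this second distance, the blind forecast of 2.42 Å for C5-C6 at the transition state came out 0.02 Å too short, which counts as a hit.

Next question: how high is the climb? Convention for my energies: the level is ωB97M-V/def2-TZVP//B3LYP-D3(BJ)/def2-SVP in the gas phase and the energies are given in electronic energy, unless something else is named; a barrier is counted from the separated molecules. The calculation finds a 15.9 kcal/mol barrier in electronic energy above the separated molecules at ωB97M-V/def2-TZVP//B3LYP-D3(BJ)/def2-SVP in the gas phase. As to that height, the blind forecast of 18.0 kcal/mol for the barrier in electronic energy above the separated molecules at ωB97M-V/def2-TZVP//B3LYP-D3(BJ)/def2-SVP in the gas phase came out 2.1 kcal/mol too high. For the record of the far side, the step ends with a reaction energy of -48.1 kcal/mol in electronic energy between the separate, relaxed molecules of the two sides at ωB97M-V/def2-TZVP//B3LYP-D3(BJ)/def2-SVP in the gas phase.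

Last question: where along the way does the saddle point stand? A word on the bookkeeping: the charges are IAO charges and the bond orders are of Wiberg's kind, in the IAO basis, at B3LYP-D3(BJ)/def2-SVP. For the two new bonds, C3-C1 has made 43% of its change in bond order at the transition state, and C5-C6 has made 27% of its change in bond order. The computed average says the following about them: on average the two forming bonds stand at 35% of their change in bond order. The old double bonds of partner A show a bond order of 1.47 for C3-C4 and a bond order of 1.54 for C8-C5, and the bond between them has a bond order of 1.34 for C4-C8. The alkene of partner B is left with a bond order of 1.47 for C1-C6. The same analysis yields a synchronicity of 0.77 at the transition state. Charge moves between the molecules as well: partner A has given up 0.10 e of charge at the transition state. Concerning the position itself, the blind forecast that the transition state would be early holds: the saddle point is early.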